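`C[C:1](C)=[S+:6][O-:7].CC(=O)N(C)C[C:2]#[CH:8]>>CC(=O)N(C)C[C:2]1=[CH:8][O:7][S:6][C:1]1(C)C`

`C[C:1](C)=[S+:6][O-:7].CN(C)C(=O)C[C:2]#[CH:8]>>CN(C)C(=O)C[C:2]1=[CH:8][O:7][S:6][C:1]1(C)C`

Taken from left to right as drawn, the one reaction is a 1,3-dipolar cycloaddition of a sulfine (a thiocarbonyl oxide) to an alkyne and so is the other.

One swap separates the two: the acetyl(methyl)amino member has an acetyl(methyl)amino group where the dimethylcarbamoyl member has a dimethylcarbamoyl group. Left-hand side, for each member: the sulfine, with two methyl groups on C1, C1 double-bonded to S6, a positive formal charge on S6 and a negative one on O7, plus an alkyne whose C2-C8 triple bond ends in a hydrogen on C8. Right-hand side: one molecule, with a ring of five atoms running C1, C2, C8, O7, S6 and no formal charges. New bonds, for both members: C1-C2 forms and O7-C8 forms. Nothing is drawn as broken outright. C1-S6 drops to a single bond, and C2-C8 is a double bond on the right. Where the swapped group sits: on a methylene carbon bonded to C2, on each side of the reaction, so one atom away from an atom whose bonds change. In the acetyl(methyl)amino member that methylene carbon holds the group's nitrogen; in the dimethylcarbamoyl member it holds the group's carbonyl carbon.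

The four reaction energies are electronic energies, computed at B3LYP-D3(BJ)/def2-SVP; a difference of 1.0 kcal/mol or less is too close to call; above that, the lower reaction energy is the more negative or less positive one; in the solvent model no structure is relaxed again: reactants and products stand as optimised in the gas phase; for both members the reaction energy is taken between the separate, relaxed molecules of the two sides, right-hand side less left-hand side.

In the gas phase, -62.7 kcal/mol is computed as the reaction energy of the acetyl(methyl)amino member, -60.7 kcal/mol as that of the dimethylcarbamoyl member; the two differ by 2.0 kcal/mol, with the acetyl(methyl)amino member the lower.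

For the reaction energy in a conductor-like polarizable continuum model of acetonitrile the calculation returns -57.1 kcal/mol for the acetyl(methyl)amino member and -55.5 kcal/mol for the dimethylcarbamoyl member: a difference of 1.6 kcal/mol, and the acetyl(methyl)amino member lies lower.

On paper, the dimethylcarbamoyl member's reaction forwards and the acetyl(methyl)amino member's backwards add up to an exchange, whose energy is the dimethylcarbamoyl member's reaction energy less the acetyl(methyl)amino member's.

The acetyl(methyl)amino member's reaction energy shifts by +5.6 kcal/mol between the gas phase and the conductor-like model of acetonitrile; the dimethylcarbamoyl member's shifts by +5.2 kcal/mol: the difference goes from +2.0 kcal/mol to +1.6 kcal/mol, a change of 0.4 kcal/mol.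

In this class, where 566 pairs of 461 reactions are counted, a pair's difference changes by a median of 0.5 kcal/mol, against 4.7 kcal/mol for a reaction energy alone, both as sizes; in eight pairs out of ten the change is 1.0 kcal/mol or less; 435 pairs can be ranked in the gas phase, and in the conductor-like model of acetonitrile the ranking is unchanged in 411, reversed in 1 and lost, as too close, in 23; this pair is part of that count.

For a pair of the class that was not counted, the difference in the gas phase is kept as the estimate in the conductor-like model of acetonitrile, with 1.0 kcal/mol either way covering eight cases out of ten; of the 435 ranked pairs the ranking survives in 411; the 0.5 kcal/mol of a difference compares with 4.7 kcal/mol for a reaction energy on its own: at least double; agreement between the two settings is counted; the accuracy of the continuum model is a separate matter.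

For this pair the rule is off by 0.4 kcal/mol, a miss within the 1.0 kcal/mol that covers eight pairs in ten; in the gas phase as in the conductor-like model of acetonitrile, the lower reaction energy belongs to the acetyl(methyl)amino member.

How often such an estimate holds was counted on some computed cases of the class; for further cases it may hold less often.

The def2-SVP basis is too small for the bonds of oxidised sulfur. B3LYP-D3(BJ)/def2-SVP puts the gas-phase reaction energies too low: on the same geometries ωB97M-V/def2-TZVP gives -50.5 kcal/mol for the acetyl(methyl)amino member and -48.5 kcal/mol for the dimethylcarbamoyl member.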